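The question is how the step `N#Cc1cccc([N:5]=[N+:9]=[N-:4])c1.c1cc([C:7]#[CH:8])co1>>N#Cc1cccc(-[n:5]2[n:9][n:4][c:7](-c3ccoc3)[cH:8]2)c1` runs along its path, and what barrier stands on the way.

At the reactant end of the path, the two partners are separate molecules with no bond between them. The azide `N#Cc1cccc([N:5]=[N+:9]=[N-:4])c1` carries the chain N5, N9, N4 on a benzene ring. N5 is the atom bonded to that ring, N9 is the central atom with the formal plus charge, and N4 is the terminal atom with the formal minus charge. The same benzene ring holds a cyano group in the meta position. The alkyne `c1cc([C:7]#[CH:8])co1` has its triple bond between C7 and C8. C7 is bonded to a furan ring, and C8 bears a hydrogen.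

As drawn, from left to right, this step is a 1,3-dipolar cycloaddition of an azide to an alkyne.

Comparing the two sides of the drawing, two bonds form: N5-C8 and N4-C7. These close a five-membered ring made of N5, N9, N4, C7 and C8, as drawn in `N#Cc1cccc(-[n:5]2[cH:8][c:7](-c3ccoc3)[n:4][n:9]2)c1`. In that ring, N5 still bears the benzene ring with its cyano group, C7 still bears the furan ring, and C8 still bears its hydrogen. N9 stands between N5 and N4. The cyano group and the furan ring have no atom among those labelled.

Three matters are open: where the transition state lies, how high it stands, and how far the bond changes have come there.

What follows is electronic energy at B3LYP-D3(BJ)/def2-SVP in the gas phase, with each barrier counted from the complex of the two partners, wherever nothing else is named. Throughout, by bond order is meant the Wiberg bond order in the IAO basis, by charge the IAO charge. The path has a single stage.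

The atoms to look at on the climb are N5 and C8, then N4 and C7. 25% into the stretch of the path in which the bonds change, the electronic energy at B3LYP-D3(BJ)/def2-SVP in the gas phase stands at 22.0 kcal/mol above the complex of the two partners; N5-C8 is 2.26 Å long (bond order 0.21), N4-C7 is 2.26 Å long (0.22).

Where does the transition state lie? The transition state comes at 31% of the stretch of the path in which the bonds change.

How high does it stand? The climb comes out as a barrier that comes to 22.4 kcal/mol above the complex of the two partners, in electronic energy at B3LYP-D3(BJ)/def2-SVP in the gas phase. Beside it stands a barrier that comes to 26.5 kcal/mol above the complex of the two partners, in electronic energy at ωB97M-V/def2-TZVP//B3LYP-D3(BJ)/def2-SVP in the gas phase.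

How far have the bond changes come at the transition state? Judged by how far the bond changes have come at the transition state, 22% on average (under 40% early, over 60% late), the transition state is early; the per cent of the stretch says where it lies on the way, which is another measure.

On the far side of the barrier, the same two pairs of atoms, N5 with C8 and N4 with C7, are again the ones to look at. 51% into the stretch of the path in which the bonds change, the electronic energy at B3LYP-D3(BJ)/def2-SVP in the gas phase stands at 16.6 kcal/mol above the complex of the two partners; N5-C8 is 2.01 Å long (bond order 0.53), N4-C7 is 1.93 Å long (0.59).

The path goes on beyond the point at 51% of that stretch: the energy there is still 78.8 kcal/mol above the minimum at the product end of the path. The calculation gives a reaction energy of -62.2 kcal/mol between the minima at the two ends of the path, in electronic energy at B3LYP-D3(BJ)/def2-SVP in the gas phase.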